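`C[C:6](=O)[C:5](C)(O)[NH:4][NH2:9]`

On C6 of the step `C[C:6](=O)[C:5](C)(O)[NH:4][NH2:9]>>C[C:6](=O)[NH2:9].[H]/[N:4]=[C:5](\C)O` sit a methyl group and a carbonyl oxygen; on its neighbour C5 sit a methyl group, a hydroxyl group and the nitrogen N4. The steps of its class are taken from two public data sets and computed anew: those in which the same pattern of bonds between the same elements forms, breaks and changes in order.

What kind of molecule is the reactant? It is the single molecule `C[C:6](=O)[C:5](C)(O)[NH:4][NH2:9]`, a ketone that has a hydrazine chain on the carbon next to its carbonyl group. C5 bears no hydrogen: its four bonds go to C6, N4, the methyl carbon and the hydroxyl oxygen. The chain runs from C5 through N4, which carries one hydrogen, to N9, which carries two and stands at the end of the chain.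

Which bonds are lost? Two bonds break. C5-C6 is the bond between the two carbons, and it joins the carbonyl carbon to the carbon that holds the hydroxyl group. N4-N9 is the bond between the two nitrogens. Every hydrogen stays on the atom that holds it in the reactant, and the hydroxyl group stays on C5.

Which atoms take part at the saddle point? There the reacting atoms form a ring of four atoms: C5, C6, N9 and N4, in that sequence around it.

What is new in the products? The one molecule has become two. C6-N9 forms, and this new bond gives C6 an amino group in place of its bond to C5, which makes acetamide, `CC(N)=O`. C5-N4 rises to a double bond in `[H]/[N:4]=[C:5](\C)O`, where C5 has its methyl and hydroxyl groups and N4 has its one hydrogen.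

Geometries from B3LYP-D3(BJ)/def2-SVP; on them electronic energies in the gas phase, barriers from the minimum at the reactant end of the path. Between M06-2X/def2-TZVP and ωB97M-V/def2-TZVP this step's barrier moves by -1.9 kcal/mol: from 62.5 kcal/mol to 60.6 kcal/mol. For that change the class's median is -1.0 kcal/mol over 48 steps computed alike; eight of ten lie between -1.9 kcal/mol and 0.0 kcal/mol; this step lies at the lower edge of that span. Add the class's median to a barrier at M06-2X/def2-TZVP: in eight of ten or more of these steps the sum lay within 1.0 kcal/mol of the barrier at ωB97M-V/def2-TZVP; on a next step of the class allow for as much. For this step the sum is 61.5 kcal/mol and the barrier at ωB97M-V/def2-TZVP 60.6 kcal/mol: 0.9 kcal/mol apart, within the allowance; taken as it is, the barrier at M06-2X/def2-TZVP misses that at ωB97M-V/def2-TZVP by 1.9 kcal/mol; this step is one of the 48 steps counted.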